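Which bonds change in `C[S@@+:6]([CH2-:9])[CH2:3][CH:5](c1ccoc1)c1ccoc1>>C[S:6][CH3:9].c1cc([C:5](c2ccoc2)=[CH2:3])co1`, how high is its barrier in two kinds of calculation, and what carries over to a next step of its class?

One bond forms, H5-C9, and two break, H5-C5 and C3-S6. The step drawn here, read from left to right, is an alpha',beta elimination of a free sulfonium ylide over five centres, the ylide carbon taking the beta hydrogen, giving an alkene and a sulfide.

The reactant is a sulfonium ylide, with a formal positive charge on S6 and a formal negative charge on C9, the methylene carbon that S6 holds. S6 is a stereocentre as drawn and carries two further carbons: a methyl group and the methylene carbon C3. C3 is bonded to C5, a tertiary carbon that bears H5 and two furan rings. Each furan ring has four carbons and one oxygen, and its bond to C5 starts from a ring carbon that has no bond to the ring oxygen. Along the bonds, a chain runs from C9 through S6, C3 and C5 to H5, and the two ends of that chain are the atoms joined in H5-C9.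

C5-C3 rises to a double bond. That bond makes `[CH2:3]=[C:5](c1ccoc1)c1ccoc1` the alkene, with C3 now a terminal methylene and C5 bearing the two furan rings and the double bond. In the sulfide `C[S:6][CH3:9]`, C9 is a methyl group that holds the former H5, and S6 is a neutral sulfur between two methyl groups.

Electronic energies in the gas phase, barriers from the reactant at its lowest located minimum; both levels on geometries from B3LYP-D3(BJ)/def2-SVP. The barrier of this step: 13.4 kcal/mol at M06-2X/def2-TZVP; 14.0 kcal/mol at ωB97M-V/def2-TZVP; the move, +0.6 kcal/mol. Computed alike, 62 steps of its class show a median move of +1.0 kcal/mol; eight of ten of those steps lie between +0.7 kcal/mol and +1.2 kcal/mol: this step lies under the lower end of that span. What carries over to a next step computed alike is the barrier at M06-2X/def2-TZVP plus the class's median, with an allowance of 0.3 kcal/mol, as an estimate of the barrier at ωB97M-V/def2-TZVP: in the class itself that held for eight of ten or more of the steps. With no median added, this step's two barriers, 13.4 kcal/mol and 14.0 kcal/mol, are 0.6 kcal/mol apart; the class's median added gives a sum of 14.4 kcal/mol, 0.4 kcal/mol away: outside the allowance. The 62 steps counted include this step.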